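The question is which bonds change in `CCc1cccc([C:8]#[N+:1][S-:4])c1.Br[C:6]#[CH:2]>>CCc1cccc(-[c:8]2[n:1][s:4][c:6](Br)[cH:2]2)c1`, and how high the barrier of that step stands.

C8, the carbon of the nitrile sulfide, carries a phenyl ring, and that ring has an ethyl group meta to C8. Next to C8 stands N1, which bears the formal positive charge. Next to N1 stands S4, the terminal atom of the chain, which bears the formal negative charge and has no other substituent. The second molecule is a terminal alkyne of two carbons: C6 carries a bromine atom and C2 carries a hydrogen atom.

As drawn, from left to right, this step is a 1,3-dipolar cycloaddition of a nitrile sulfide to an alkyne.

The chain of C8, N1 and S4 meets the alkyne with both of its ends. C8 bonds to C2, the alkyne carbon that bears hydrogen, and S4 bonds to C6, the alkyne carbon that bears bromine. The step as drawn forms two bonds, C8-C2 and S4-C6, and it breaks none. C8-N1 is drawn as a triple bond in the nitrile sulfide and as a ring bond in the product. C2-C6 is likewise drawn as a triple bond in the alkyne and as a ring bond in the product. The nitrogen-sulfur bond is present on both sides of the arrow.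

The product holds a new five-membered ring of three carbons, one nitrogen and one sulfur, drawn without formal charges. In that ring C8 bears the ethylphenyl group, C6 bears bromine and C2 bears hydrogen, while N1 and S4 carry no substituent.

Counted from the separated molecules; in this class two molecules meet at the saddle point; all at B3LYP-D3(BJ)/def2-SVP, geometries and harmonic frequencies too, as ideal gases at 298.15 K and 1 atm each. Added here are the changes in zero-point energy and thermal enthalpy and the entropy term, which is minus the temperature times the change in entropy. A correction of +10.8 kcal/mol leads from 8.0 kcal/mol in electronic energy to 18.8 kcal/mol in free energy. The entropy term alone comes to +10.8 kcal/mol: at the saddle point two molecules move as one unit, and free motion has turned into vibration. In the 337 reactions counted for this class the median correction is +12.0 kcal/mol, four in five from +10.6 kcal/mol to +13.8 kcal/mol; here it lies inside that range. A margin of 1.8 kcal/mol around the electronic barrier plus 12.0 kcal/mol took in at least four in five of these reactions: keep it for a further reaction. 8.0 kcal/mol plus 12.0 kcal/mol makes 20.0 kcal/mol; computed: 18.8 kcal/mol; the gap, 1.2 kcal/mol, lies inside the margin.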